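Groups at the reacting atoms, straight from the drawing: `Fc1cc(F)cc(/[CH:6]=[CH:9]/[CH2:4][O:2][C:3]#[N:8])c1>>Fc1cc(F)cc([C@@H:6]([N:8]=[C:3]=[O:2])[CH:9]=[CH2:4])c1`. The step drawn here, read from left to right, is a [3,3]-sigmatropic rearrangement of an allylic cyanate or thiocyanate to an isocyanate or isothiocyanate.

The reactant carries a phenyl ring with two fluorines, meta to each other and both meta to the side chain. That ring sits directly on C6, an alkene carbon that also bears one hydrogen. C6 is double-bonded to C9, which bears one hydrogen as well, and across this double bond the aryl group and the C4 methylene stand trans as drawn. C4 has two hydrogens and is joined to C9 on one side and to O2 on the other. O2 links C4 to the cyano group, where C3 is triple-bonded to the terminal nitrogen N8. Read along the chain, the reacting atoms run C6, C9, C4, O2, C3, N8, and the two ends, C6 and N8, are unbonded in the reactant.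

Now the changes. O2-C4 breaks, and the new bond N8-C6 forms. C3-O2 rises to a double bond, while N8-C3 goes from a triple bond to a double bond. In the allyl part, C4-C9 rises to a double bond and C9-C6 drops to a single bond. At the saddle point the reacting atoms form a ring of six atoms.

New in the product: C6 is a stereocentre bearing hydrogen, the aryl ring, the isocyanate nitrogen N8 and a vinyl group, and C3 carries two double bonds, one to N8 and one to O2.

Both barriers are electronic energies in the gas phase, counted from the reactant at its lowest located minimum, on geometries from B3LYP-D3(BJ)/def2-SVP. At B3LYP/def2-SVP this step's barrier is 16.3 kcal/mol, at B3LYP-D3(BJ)/def2-SVP 13.7 kcal/mol: a move by -2.6 kcal/mol. Eight of ten of the 165 steps of its class computed alike show a move between -2.7 kcal/mol and -0.8 kcal/mol, with a median of -1.8 kcal/mol: this step lies inside that span. The barrier at B3LYP/def2-SVP with the class's median added came within 1.0 kcal/mol of the barrier at B3LYP-D3(BJ)/def2-SVP in eight of ten or more of these steps: allow for as much on a next step of the class. This step's own sum, 14.5 kcal/mol, misses its barrier at B3LYP-D3(BJ)/def2-SVP by 0.8 kcal/mol: within the allowance; taken as it is, the barrier at B3LYP/def2-SVP misses that at B3LYP-D3(BJ)/def2-SVP by 2.6 kcal/mol; this step is itself among the 165 steps counted.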